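Student: In `C[NH:3][C:9](C)(C)[CH2:6][O:1]O>>C[NH:3][CH2:6][C:9](C)(C)[O:1]O`, the amine and the hydroperoxy group seem to swap carbons; what does the transition state look like, and how high does it lie?

Tutor: Let me begin where a forecaster began who had only the two structures, `CNC(C)(C)COO` and `CNCC(C)(C)OO`. To the forecaster this was a double shift across one carbon-carbon edge. The forecaster pictured both heteroatoms bridging that edge on the way over. It reasoned that no pi system stands ready to take up the electrons. It reasoned too that overlap within a ring of four reacting atoms should be poor. The forecaster judged the hydroperoxy group a poor leaving group and a weak nucleophile. The amine was thought to be only a moderate nucleophile, and the forecaster concluded that the barrier should be very high.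

On the geometry, the forecaster assumed that the two sides of the equation should differ hardly at all in energy. It reasoned that the saddle point should therefore sit midway, with both breaking bonds stretched to a like degree. The forecaster argued that the tertiary carbon, with its two methyl groups, could carry some positive charge. It expected the breaking bond at that carbon to be somewhat the longer of the two.

Now the structures themselves, before any number. In the reactant N3 is bonded to C9, which bears the two methyl groups, and O1 is bonded to the methylene carbon C6. In the product the places are exchanged. C6-N3 forms and C9-O1 forms; C6-O1 breaks and C9-N3 breaks. The four reacting atoms make up a ring of four at the transition state.

Start with the oxygen that has to leave the methylene carbon. The optimised structures have C6-O1 measuring 1.41 Å at the reactant end of the path and C6-O1 measuring 2.32 Å at the transition state. On this distance, the forecast of 2.05 Å for C6-O1 was 0.27 Å too short.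

Next, the nitrogen at the tertiary carbon. Here the calculation finds C9-N3 measuring 1.47 Å at the reactant end of the path and C9-N3 measuring 1.70 Å at the transition state. The forecast of 2.10 Å for C9-N3 was 0.40 Å too long.

The two new bonds complete the ring. At the saddle point we meet C6-N3 measuring 1.57 Å and C9-O1 measuring 2.46 Å.

Lengths tell only part of it, and bond orders let us ask how far each bond has come. A word on definitions: the bond orders are of Wiberg's kind, in the IAO basis and the charges are IAO charges, at B3LYP-D3(BJ)/def2-SVP. For the two breaking bonds, C6-O1 has made 90% of its change in bond order at the transition state, and C9-N3 has made 35% of its change in bond order. For the two forming bonds, C6-N3 has made 76% of its change in bond order, and C9-O1 has made 6% of its change in bond order. Over the whole set, the four forming and breaking bonds have made 52% of their change in bond order on average. As to where that places the saddle point, the blind forecast that the transition state would be central holds: the transition state is central.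

You may also ask where the electrons go while O1 is between its two carbons. The charges speak to that: the oxygen carries -0.23 e on O1 at the reactant end of the path and -0.64 e on O1 at the transition state. For the nitrogen the values are -0.41 e on N3 at the reactant end of the path and -0.24 e on N3 at the transition state.

That leaves your second question, the height. One convention beforehand: energies are given in electronic energy at M06-2X/def2-TZVP//B3LYP-D3(BJ)/def2-SVP in the gas phase, unless something else is named, and a barrier is counted from the minimum at the reactant end of the path. The ends of the path are linked by a reaction energy in electronic energy between the minima at the two ends of the path at M06-2X/def2-TZVP//B3LYP-D3(BJ)/def2-SVP in the gas phase that comes to -3.3 kcal/mol. At this level, the two ends lie further apart in energy than the forecaster assumed. The climb to the saddle point comes out as a barrier of 71.7 kcal/mol in electronic energy above the minimum at the reactant end of the path at M06-2X/def2-TZVP//B3LYP-D3(BJ)/def2-SVP in the gas phase. Against that figure, the blind forecast of 62.0 kcal/mol for the barrier in electronic energy above the minimum at the reactant end of the path at M06-2X/def2-TZVP//B3LYP-D3(BJ)/def2-SVP in the gas phase was 9.7 kcal/mol too low.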